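`C=C[N:1]=[N+:2]=[N-:7].C[C:6]#[C:8]C(F)F`

The question: when the group on C8 of an internal alkyne is varied across five members, which quantity of its cycloaddition with an azide changes along with the barrier?

Begin with the atoms that react. The azide `C=C[N:1]=[N+:2]=[N-:7]` appears in all five members: N1 carries a vinyl group, N2 is the central nitrogen and N7 is the terminal nitrogen. Each alkyne carries a methyl group on C6 and the varied group on C8. The reaction as drawn for the difluoromethyl member is `C=C[N:1]=[N+:2]=[N-:7].C[C:6]#[C:8]C(F)F>>C=C[n:1]1[n:2][n:7][c:6](C)[c:8]1C(F)F`. Two bonds form in every member, N1-C8 and N7-C6. The drawn product `C=C[n:1]1[n:2][n:7][c:6](C)[c:8]1C(F)F` holds a five-membered ring of three nitrogens and two carbons. In that ring the vinyl group and the varied group stand on adjacent ring atoms, N1 and C8, and the methyl group stands on C6, next to N7.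

Only the alkyne changes from member to member. The five alkynes are `C[C:6]#[C:8]C(F)F` (difluoromethyl), `C[C:6]#[C:8]COC(C)=O` (acetoxymethyl), `C[C:6]#[C:8]c1cccnc1` (3-pyridyl), `C[C:6]#[C:8]CC(=O)OC` ((methoxycarbonyl)methyl) and `C[C:6]#[C:8]c1ccccn1` (2-pyridyl). Drawn side by side, they fall into two groups by the atom bonded to C8. In the difluoromethyl, acetoxymethyl and (methoxycarbonyl)methyl members that atom is a saturated carbon. It bears two fluorines in the first, an acetate oxygen in the second and the carbonyl carbon of a methyl ester in the third. In the 3-pyridyl and 2-pyridyl members that atom is a carbon of a six-membered ring holding one nitrogen. In the 2-pyridyl member the ring nitrogen is bonded directly to the attachment carbon, and in the 3-pyridyl member one ring carbon separates the two.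

The forecaster reasoned that the barrier would depend mainly on how well the group on C8 would lower the empty orbital of the alkyne for the azide to donate into. The forecaster thought that a second, smaller effect would come from what the group would cost beside the vinyl group on N1. The forecaster judged that the compact difluoromethyl group would activate the triple bond strongly at no such cost and would give the lowest barrier. The two pyridyl groups were expected to lower the empty orbital by conjugation and to pay a penalty for a flat ring next to the vinyl group. That penalty was expected to place both above the difluoromethyl member. The forecaster thought that the ring nitrogen of the 2-pyridyl group would pull density through the bond to C8 and place that member below the 3-pyridyl member. The acetoxymethyl and (methoxycarbonyl)methyl groups were expected to act by weak induction alone across their saturated carbon, and both should then stand above the pyridyl members. The forecaster argued that the oxygen of the acetoxymethyl group would withdraw more than the ester-bearing carbon of the other group, and that the (methoxycarbonyl)methyl member would have the highest barrier.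

The convention for the energies comes next: here the level is ωB97M-V/def2-TZVP//B3LYP-D3(BJ)/def2-SVP in the gas phase, energies are told in electronic energy and a barrier is measured from the complex of the two partners, save where something else is named. The blind forecast that the barriers would rise in the order the difluoromethyl member, the 2-pyridyl member, the 3-pyridyl member, the acetoxymethyl member and the (methoxycarbonyl)methyl member does not hold: in rising order of the barrier in electronic energy above the complex of the two partners at ωB97M-V/def2-TZVP//B3LYP-D3(BJ)/def2-SVP in the gas phase: the difluoromethyl member, 23.6 kcal/mol; the acetoxymethyl member, 24.7 kcal/mol, and the 2-pyridyl member, 24.8 kcal/mol, about the same; the (methoxycarbonyl)methyl member, 25.9 kcal/mol, and the 3-pyridyl member, 26.3 kcal/mol, about the same. Those five barriers cover a range of 2.7 kcal/mol between the lowest and the highest value of the barrier in electronic energy above the complex of the two partners at ωB97M-V/def2-TZVP//B3LYP-D3(BJ)/def2-SVP in the gas phase in the series.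

Now the other end of each path. For the first alkyne drawn above, the calculation gives a reaction energy for the difluoromethyl member of -66.3 kcal/mol in electronic energy between the minima at the two ends of the path at ωB97M-V/def2-TZVP//B3LYP-D3(BJ)/def2-SVP in the gas phase. Next stands a reaction energy for the acetoxymethyl member of -68.2 kcal/mol in electronic energy between the minima at the two ends of the path at ωB97M-V/def2-TZVP//B3LYP-D3(BJ)/def2-SVP in the gas phase. Beside it stands a reaction energy for the 3-pyridyl member of -64.1 kcal/mol in electronic energy between the minima at the two ends of the path at ωB97M-V/def2-TZVP//B3LYP-D3(BJ)/def2-SVP in the gas phase. Then comes a reaction energy for the (methoxycarbonyl)methyl member of -65.8 kcal/mol in electronic energy between the minima at the two ends of the path at ωB97M-V/def2-TZVP//B3LYP-D3(BJ)/def2-SVP in the gas phase. The remaining alkyne brings a reaction energy for the 2-pyridyl member of -67.1 kcal/mol in electronic energy between the minima at the two ends of the path at ωB97M-V/def2-TZVP//B3LYP-D3(BJ)/def2-SVP in the gas phase.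

Does the reaction energy go along with the barrier here?

Among the five members, in five of the six pairs that differ in both, the lower barrier in electronic energy above the complex of the two partners at ωB97M-V/def2-TZVP//B3LYP-D3(BJ)/def2-SVP in the gas phase goes with the lower reaction energy between the minima at the two ends of the path, in the other one with the higher; in two further pairs the barrier differs though the reaction energy does not.

Now to the transition state and its bonds. Bond orders are Wiberg bond orders in the IAO basis, at B3LYP-D3(BJ)/def2-SVP. The transition state is early in all five members.

How evenly do the two forming bonds change? The optimised structures have a synchronicity of 0.97 at the transition state of the difluoromethyl member, a synchronicity of 0.93 at the transition state of the acetoxymethyl member and a synchronicity of 0.89 at the transition state of the 3-pyridyl member. Alongside these stand a synchronicity of 0.91 at the transition state of the (methoxycarbonyl)methyl member and a synchronicity of 0.98 at the transition state of the 2-pyridyl member.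

How far has each forming bond come on its own? Bond by bond, N1-C8 has made 22% of its change in bond order at the transition state of the difluoromethyl member, and N7-C6 has made 23% of its change in bond order. Turning to the pyridyl ring with one carbon between its nitrogen and the attachment carbon, N1-C8 has made 19% of its change in bond order at the transition state of the 3-pyridyl member, and N7-C6 has made 24% of its change in bond order. At the transition state of the 3-pyridyl member, N7-C6 and N1-C8 are about equally far along.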